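`N#CC1=C(N)Oc2ccccc2[C@H]1C[C:6](c1ccccc1)=[O:5].[FeH2:7]<-1<-2(<-[NH:3](CC[P:1]1(C)C)CC[P:9]2(C)C)<-[C-]#[O+]`

The organic partner you asked about is a chromene with amino and cyano groups on its pyran ring, and its ketone, O5 on C6 with a phenyl ring beside it, is bound through a methylene to the ring carbon that carries hydrogen. Here is the whole step: `N#CC1=C(N)Oc2ccccc2[C@H]1C[C:6](c1ccccc1)=[O:5].[FeH2:7]<-1<-2(<-[NH:3](CC[P:1]1(C)C)CC[P:9]2(C)C)<-[C-]#[O+]>>[FeH+:7]<-1<-2(<-[C-]#[O+])<-[P:1](CC[NH:3]2CC[P:9]1(C)C)(C)C.N#CC1=C(N)Oc2ccccc2[C@H]1C[C@H:6](c1ccccc1)[O-:5]`

The step is the shift of a hydride from a pincer complex of iron to a carbonyl group, as far as the ion pair. The two molecules lie together as one complex at the start. The neural network potential OrbMol v2 gave energies and geometries.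

Now read the metal. The ligands of Fe7 at the start include carbon monoxide and an amine pincer with two dimethylphosphino arms. N3 carries H3 and reaches P1 and P9 through ethylene chains, and H7a and H7b are bonded to Fe7 as well. The drawing ends with an alkoxide on C6 and a cationic iron.

Which atoms change partners? In the drawing C6-H7b forms while Fe7-H7b breaks. Does the iron let go of H7b entirely? The drawing omits it, but at the end H7b is still held by Fe7 as well. What becomes of H3 and the two charged partners? At the end H3 is still on N3 and holds O5, and the two ions lie together as a pair. Which spin state do we take for the complex? The complex was taken as a singlet throughout.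

Now take the three points in turn. Bond lengths at the start and the end are left out, as too few were checked. That leaves the saddle point, and we start with H7b. C6-H7b is 1.63 Å at the saddle, and at the saddle point Fe7-H7b stands at 1.65 Å. Next come H3 and its oxygen partner. O5···H3 is 1.77 Å in the transition structure, and N3-H3 measures 1.03 Å at the transition state. Then look at the carbonyl group you began with. O5-C6 is 1.25 Å in the transition state. Finally, take the atoms held on the iron. Fe7-N3 is 2.07 Å at the transition state, and Fe7-P1 is 2.18 Å in the transition state. Fe7-P9 is 2.19 Å at the saddle, and Fe7-H7a stands at 1.54 Å in the transition state.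

Now the energies. OrbMol v2 aims to copy ωB97M-V/def2-TZVPD; a small network trained at this level on similar steps corrected its electronic energies. Electronic energies include no zero-point energy, and a hydrogen moves in this step. Values are gas-phase electronic energy, counted from the starting form. The forward step faces a barrier that comes to 6.7 kcal/mol. The barrier is counted from one conformer and arrangement of the partners, and a lower one is not ruled out. Counted from the start, the final form is 2.1 kcal/mol higher. From there, the ion pair faces a return barrier of 4.6 kcal/mol.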